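Take the groups at the reacting atoms, and read them off the drawing: `CC/[N:8]=[C:4](\C)[N:3](CC(=O)OC)[C:9](C)=O>>CC[N:8](/[C:4](C)=[N:3]/CC(=O)OC)[C:9](C)=O`. The step drawn here, read from left to right, is a 1,3-shift of an acyl group between the two nitrogens of an amidine. What do you find on the left, in the reactant? The carbon between the two nitrogens is C4, and beyond them it carries a methyl group. On one side of it stands N8, joined to C4 by a double bond and carrying an ethyl group. On the other side stands N3, joined to C4 by a single bond. What else does N3 carry? It has two further groups: a methylene that leads on to a methyl ester, and an acetyl group, whose carbonyl carbon is C9. That carbon bears a methyl group and a doubly bonded oxygen, and its remaining bond runs to N3. Neither nitrogen carries a hydrogen, the molecule has no ring as drawn, and no atom has a formal charge.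

Which bonds change on the way to the right-hand side? The acetyl group is the one that changes its place: C9-N3 breaks, and a new bond, C9-N8, forms. Within the amidine, N3-C4 rises to a double bond, and C4-N8 drops to a single bond. What does each nitrogen bear now? N8 has C4, the ethyl group and the acetyl group, all on single bonds. N3 has the double bond to C4 and the methylene of the ester arm. C4 still carries its methyl group, and C9 still carries its methyl group and its oxygen.

Both barriers are electronic energies in the gas phase, counted from the reactant at its lowest located minimum, on geometries from B3LYP-D3(BJ)/def2-SVP. At M06-2X/def2-TZVP this step's barrier is 32.5 kcal/mol, at ωB97M-V/def2-TZVP 31.0 kcal/mol: a move by -1.5 kcal/mol. Among the 49 steps of its class computed alike the median move is -1.7 kcal/mol; between -2.0 kcal/mol and -1.3 kcal/mol lie eight of ten: this step lies inside that span. Add the class's median to a barrier at M06-2X/def2-TZVP: in eight of ten or more of these steps the sum lay within 0.4 kcal/mol of the barrier at ωB97M-V/def2-TZVP; on a next step of the class allow for as much. For this step too the sum came within the allowance: 30.8 kcal/mol, 0.2 kcal/mol from its barrier at ωB97M-V/def2-TZVP; with nothing added the two barriers lie 1.5 kcal/mol apart; this step is one of the 49 steps counted.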